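`[H]/N=C\[N:8]=[CH2:2].C/[N:5]=[N:9]/[CH3:6]`

The bonds that change lie in a ring of six atoms: C2, N8, N5, N9, C6 and H6. The two reactants are `[H]/N=C\[N:8]=[CH2:2]` and `C/[N:5]=[N:9]/[CH3:6]`, and the single product is `[H]/N=C\[N:8]([N:5](C)[N:9]=[CH2:6])[CH3:2]`.

Reading the drawings side by side gives the list of changes. In the reactants H6 belongs to the methyl carbon C6, which hangs on N9 of the nitrogen-nitrogen double bond. In the product the former H6 is bonded to C2, the methylene carbon of the other reactant, which has turned into a methyl group. C6-H6 breaks and H6-C2 forms. The second link between the two molecules is the new bond N5-N8. Around the ring the multiple bonds are redrawn. C2-N8 drops to a single bond. N9-N5 drops to a single bond. C6-N9 rises to a double bond. As for the neighbours, N5 carries a methyl group that stays as it is, and N8 carries the carbon of an imine group that is drawn the same on both sides.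

What does the saddle point look like? How long are the three bonds that form or break, and where does the hydrogen stand between its two carbons? The calculation gives lengths of 1.26 Å for H6-C2 and 2.03 Å for N5-N8 and 1.50 Å for C6-H6 at the transition state.

How far has each bond changed? A word on the measure is needed here: bond orders are Wiberg bond orders in the IAO basis and charges are IAO charges, at B3LYP-D3(BJ)/def2-SVP on the data set's geometries. For the hydrogen transfer, C6-H6 stands at 64% of its change in bond order at the transition state, and H6-C2 stands at 61% of its change in bond order. At the transition state, C6-H6 and H6-C2 are about equally far along. For the link between the nitrogens, N5-N8 stands at 45% of its change in bond order at the transition state. At the transition state, N5-N8 is less advanced than H6-C2. Does the hydrogen carry much charge while it is held between the two carbons? The calculation finds H6 with a charge of 0.14 e at the transition state, with C6 with a charge of -0.16 e and C2 with a charge of -0.21 e. Which side does the saddle point look like? On that question, this is a central transition state.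

Now the energies, and with them the conventions: the level is B3LYP-D3/TZVP in the gas phase and the energies are given in electronic energy, unless something else is named; a barrier is counted from the separate reactants, each as the data set optimised it on its own. The energies are the RGD1 data set's own, at B3LYP-D3/TZVP; the set assigned the saddle point to this reaction with a trained classifier and reports no path followed from it at a DFT level; bond orders and charges are ours, at B3LYP-D3(BJ)/def2-SVP on the data set's geometries. How high is the climb? The calculation gives a barrier of 44.1 kcal/mol in electronic energy at B3LYP-D3/TZVP in the gas phase (above the separate reactants, each as the data set optimised it on its own). How do the two sides compare? The calculation gives a reaction energy of -3.8 kcal/mol in electronic energy at B3LYP-D3/TZVP in the gas phase (between the molecules of the two sides, each as the data set optimised it on its own). For the way back, the calculation gives a reverse barrier of 48.0 kcal/mol in electronic energy at B3LYP-D3/TZVP in the gas phase (above the product as the data set optimised it on its own).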